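What does this step do to its two molecules, bond by bond? In `C[Si](C)(C)[N:3]=[N+:7]=[N-:2].NC(=O)[CH:1]=[CH2:9]>>C[Si](C)(C)[N:3]1[N:7]=[N:2][CH2:9][C@H:1]1C(N)=O`, a trimethylsilyl group sits on N3, one end of the azide chain N3, N7, N2, and a carboxamide group sits on C1, next to the methylene end C9 of the alkene. The step drawn here, read from left to right, is a 1,3-dipolar cycloaddition of an azide to an alkene.

The left side holds two molecules: trimethylsilyl azide `C[Si](C)(C)[N:3]=[N+:7]=[N-:2]`, with a plus charge drawn on N7 and a minus charge on N2, and acrylamide `[CH2:9]=[CH:1]C(N)=O`, whose C1-C9 is a double bond with one hydrogen on C1 and two on C9. The right side holds one molecule, `C[Si](C)(C)[N:3]1[N:7]=[N:2][CH2:9][C@H:1]1C(N)=O`, and it carries no formal charge. Two bonds are new, N3-C1 and N2-C9, and they close a ring of five atoms: N3, N7, N2, C9 and C1. Of the bonds on the left, none is gone. N3-N7 drops to a single bond, and C1-C9 drops to a single bond. The ring carbon C1 bears N3, C9, the carboxamide carbon and one hydrogen, and the drawing gives it one configuration.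

One set of geometries, optimised at B3LYP-D3(BJ)/def2-SVP, serves both levels; each reaction energy is taken between the separate, relaxed molecules of the two sides; the comparison is of electronic energies in the gas phase. The reaction energy of this step is -22.9 kcal/mol at B3LYP-D3(BJ)/def2-SVP, -24.8 kcal/mol at ωB97M-V/def2-TZVP: a shift of -1.9 kcal/mol. Over 636 counted steps of this class, the same change of level shifts the reaction energy by -2.8 kcal/mol in the median, by -3.9 kcal/mol to -1.6 kcal/mol in eight of ten; this step, one of those counted, lies inside that span. On a further step of the class, the class's rule gives its reaction energy at ωB97M-V/def2-TZVP as the one at B3LYP-D3(BJ)/def2-SVP less 2.8 kcal/mol; the margin is 1.2 kcal/mol (how far the span above reaches from its median); what the margin covers is the shift's spread among the counted steps, not the error of either level. Worked on this step, -22.9 kcal/mol less 2.8 kcal/mol makes -25.7 kcal/mol, where ωB97M-V/def2-TZVP gives -24.8 kcal/mol; 0.9 kcal/mol apart, inside the margin.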